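A: Read the drawing to begin with: `Clc1cccc([C:9]([CH2:2][CH2:8][CH:5]=[CH2:1])=[CH2:4])c1`. C9 carries the chlorophenyl ring, the methylene end C4 by a double bond, and the chain carbon C2. C2 is joined to C8, C8 to C5, and C5 ends in the vinyl methylene C1.
B: So two double bonds are linked through two saturated carbons. Which bonds must change to reach `Clc1cccc([C:9](=[CH2:2])[CH2:4][CH2:1][CH:5]=[CH2:8])c1`?
A: C1-C4 forms and C8-C2 breaks. C5-C8 and C2-C9 rise to double bonds. C1-C5 and C9-C4 drop to single bonds. Plain product and plain reactant are the same molecule, `C=CCCC(=C)c1cccc(Cl)c1`.
B: And the arrangement at the saddle point?
A: The reacting atoms form a ring of six atoms, a chair.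
B: How high is the barrier, and in which sense of the word?
A: The convention comes ahead of any number: energies are given in electronic energy at ωB97M-V/def2-TZVP//B3LYP-D3(BJ)/def2-SVP in the gas phase, unless something else is named, and a barrier is counted from the reactant at its lowest located minimum. For this chair the calculation finds a barrier in electronic energy above the reactant at its lowest located minimum at ωB97M-V/def2-TZVP//B3LYP-D3(BJ)/def2-SVP in the gas phase that comes to 36.3 kcal/mol.
B: What does zero-point energy do to it?
A: With that term included there is a barrier in electronic energy with zero-point energy above the reactant at its lowest located minimum at ωB97M-V/def2-TZVP//B3LYP-D3(BJ)/def2-SVP in the gas phase that comes to 36.3 kcal/mol. Next comes a barrier in enthalpy above the reactant at its lowest located minimum at ωB97M-V/def2-TZVP//B3LYP-D3(BJ)/def2-SVP in the gas phase that comes to 35.5 kcal/mol.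
B: And the free energy?
A: Here the computed value is a barrier in free energy (harmonic, 1 atm) above the reactant at its lowest located minimum at ωB97M-V/def2-TZVP//B3LYP-D3(BJ)/def2-SVP in the gas phase that comes to 37.8 kcal/mol.
B: The chain has soft vibrations. How are they handled in the other treatment?
A: After Grimme, the entropy of each vibration is placed between that of a harmonic oscillator and that of a free rotor, nearer the rotor the softer the vibration, while zero-point energy and enthalpy stay harmonic. Treated that way, the step has a barrier in free energy (low modes after Grimme, 1 atm) above the reactant at its lowest located minimum at ωB97M-V/def2-TZVP//B3LYP-D3(BJ)/def2-SVP in the gas phase that comes to 37.4 kcal/mol.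
B: Does the standard state matter for a step with one molecule on each side?
A: The harmonic number is then a barrier in free energy (harmonic, 1 M) above the reactant at its lowest located minimum at ωB97M-V/def2-TZVP//B3LYP-D3(BJ)/def2-SVP in the gas phase that comes to 37.8 kcal/mol, and its Grimme counterpart is a barrier in free energy (low modes after Grimme, 1 M) above the reactant at its lowest located minimum at ωB97M-V/def2-TZVP//B3LYP-D3(BJ)/def2-SVP in the gas phase that comes to 37.4 kcal/mol.
B: Now keep the geometries and change the level. What comes out?
A: Keeping the structures of the saddle point and of the minima on both sides as B3LYP-D3(BJ)/def2-SVP gave them, the barrier in electronic energy above the reactant at its lowest located minimum in the gas phase is 29.8 kcal/mol at B3LYP-D3(BJ)/def2-SVP, 29.2 kcal/mol at B3LYP-D3(BJ)/6-31G(d), 33.6 kcal/mol at M06-2X/def2-TZVP, 33.8 kcal/mol at ωB97X-D/def2-SVP and 36.3 kcal/mol at ωB97M-V/def2-TZVP.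
B: And measured against the level of the geometry itself?
A: In electronic energy in the gas phase, the change from B3LYP-D3(BJ)/def2-SVP to B3LYP-D3(BJ)/6-31G(d)//B3LYP-D3(BJ)/def2-SVP moves the barrier, counted from the reactant at its lowest located minimum, by 0.6 kcal/mol, which counts as about the same. In electronic energy in the gas phase, the change from B3LYP-D3(BJ)/def2-SVP to M06-2X/def2-TZVP//B3LYP-D3(BJ)/def2-SVP raises the barrier, counted from the reactant at its lowest located minimum, by 3.8 kcal/mol. In electronic energy in the gas phase, the change from B3LYP-D3(BJ)/def2-SVP to ωB97X-D/def2-SVP//B3LYP-D3(BJ)/def2-SVP raises the barrier, counted from the reactant at its lowest located minimum, by 4.0 kcal/mol.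
B: What do the continuum media do?
A: For toluene, going from the gas phase to a conductor-like polarizable continuum model of toluene at B3LYP-D3(BJ)/def2-SVP, in electronic energy, moves the barrier, counted from the reactant at its lowest located minimum, by 0.1 kcal/mol, which counts as about the same, whereas going from the gas phase to the SMD (solvation model based on density) continuum model of toluene at B3LYP-D3(BJ)/def2-SVP, in electronic energy, lowers the barrier, counted from the reactant at its lowest located minimum, by 1.3 kcal/mol. For acetonitrile, going from the gas phase to a conductor-like polarizable continuum model of acetonitrile at B3LYP-D3(BJ)/def2-SVP, in electronic energy, moves the barrier, counted from the reactant at its lowest located minimum, by 0.3 kcal/mol, which counts as about the same, whereas going from the gas phase to the SMD (solvation model based on density) continuum model of acetonitrile at B3LYP-D3(BJ)/def2-SVP, in electronic energy, lowers the barrier, counted from the reactant at its lowest located minimum, by 1.5 kcal/mol.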